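Let us write the step on the board and read off the bonds that have to change: `COC(=O)[C:1]1=[C:2](C(F)(F)F)[C@H:5]2[O:3][C:7](=O)[C@:9]1(Cl)[CH:8]=[CH:6]2>>O=[C:7]=[O:3].COC(=O)[c:1]1[c:9](Cl)[cH:8][cH:6][cH:5][c:2]1C(F)(F)F`. Two bonds break, C9-C7 and C5-O3, and the drawing shows no new bond between atoms that start apart. The reactant holds a six-membered carbon ring spanned by a lactone bridge. In that bridge C7 is tied to C9, which bears the chlorine, and O3 is tied to C5, which bears a hydrogen. The bridge leaves as carbon dioxide, and O3-C7 rises to a double bond. C9-C1 and C5-C2 gain double-bond character, as do C9-C8 and C6-C5, and the ring ends as a benzene ring with the ester group on C1, the trifluoromethyl group on C2 and the chlorine on C9.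

As drawn, from left to right, this step is a retro-Diels-Alder loss of carbon dioxide from the bicyclic adduct of a 2-pyrone and an alkyne.

What stays open is the height of the saddle point between these two ends. How high is it? Does that height stay put when we pass from one kind of energy to another, when we change the level on the same geometries, or when a continuum surrounds the molecule?

We need a convention for the numbers, so we fix it now: energies are given in electronic energy at ωB97M-V/def2-TZVP//B3LYP-D3(BJ)/def2-SVP in the gas phase, unless something else is named, and a barrier is counted from the reactant at its lowest located minimum. For this saddle point the calculation has a barrier in electronic energy above the reactant at its lowest located minimum at ωB97M-V/def2-TZVP//B3LYP-D3(BJ)/def2-SVP in the gas phase that comes to 19.2 kcal/mol.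

Now we climb the ladder of kinds of energy. Zero-point motion is the next rung, and there we have a barrier in electronic energy with zero-point energy above the reactant at its lowest located minimum at ωB97M-V/def2-TZVP//B3LYP-D3(BJ)/def2-SVP in the gas phase that comes to 17.5 kcal/mol. The enthalpy of activation is the difference in enthalpy between the saddle point and the reactant, the energy change at constant pressure with the vibrational and thermal terms included. For our step the ladder continues with a barrier in enthalpy above the reactant at its lowest located minimum at ωB97M-V/def2-TZVP//B3LYP-D3(BJ)/def2-SVP in the gas phase that comes to 17.6 kcal/mol. The next rung holds a barrier in free energy (harmonic, 1 atm) above the reactant at its lowest located minimum at ωB97M-V/def2-TZVP//B3LYP-D3(BJ)/def2-SVP in the gas phase that comes to 17.2 kcal/mol. The low modes can be handled another way, and then we write down a barrier in free energy (low modes after Grimme, 1 atm) above the reactant at its lowest located minimum at ωB97M-V/def2-TZVP//B3LYP-D3(BJ)/def2-SVP in the gas phase that comes to 17.2 kcal/mol. The standard state is the top rung, and there we have a barrier in free energy (harmonic, 1 M) above the reactant at its lowest located minimum at ωB97M-V/def2-TZVP//B3LYP-D3(BJ)/def2-SVP in the gas phase that comes to 17.2 kcal/mol. Beside it on the board stands a barrier in free energy (low modes after Grimme, 1 M) above the reactant at its lowest located minimum at ωB97M-V/def2-TZVP//B3LYP-D3(BJ)/def2-SVP in the gas phase that comes to 17.2 kcal/mol.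

Next we keep the structures as they are and change only the method of the energy. Side by side, on the geometries optimised at B3LYP-D3(BJ)/def2-SVP, the saddle point's and those of the minima on both sides, the barrier in electronic energy above the reactant at its lowest located minimum in the gas phase comes to 14.5 kcal/mol at B3LYP-D3(BJ)/def2-SVP, 13.1 kcal/mol at B3LYP-D3(BJ)/def2-TZVP, 20.0 kcal/mol at M06-2X/6-31G(d), 19.8 kcal/mol at ωB97X-D/def2-SVP and 19.2 kcal/mol at ωB97M-V/def2-TZVP. We take each of these in turn against the level of the geometries. Starting with the basis set, in electronic energy in the gas phase, the change from B3LYP-D3(BJ)/def2-SVP to B3LYP-D3(BJ)/def2-TZVP//B3LYP-D3(BJ)/def2-SVP lowers the barrier, counted from the reactant at its lowest located minimum, by 1.4 kcal/mol. Along the same row, in electronic energy in the gas phase, the change from B3LYP-D3(BJ)/def2-SVP to M06-2X/6-31G(d)//B3LYP-D3(BJ)/def2-SVP raises the barrier, counted from the reactant at its lowest located minimum, by 5.5 kcal/mol. The remaining entry on the board completes the row: in electronic energy in the gas phase, the change from B3LYP-D3(BJ)/def2-SVP to ωB97X-D/def2-SVP//B3LYP-D3(BJ)/def2-SVP raises the barrier, counted from the reactant at its lowest located minimum, by 5.3 kcal/mol.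

Does a surrounding continuum move the saddle point? We take one solvent through two models: going from the gas phase to a conductor-like polarizable continuum model of acetonitrile at B3LYP-D3(BJ)/def2-SVP, in electronic energy, moves the barrier, counted from the reactant at its lowest located minimum, by 0.2 kcal/mol, which counts as about the same, and going from the gas phase to the SMD (solvation model based on density) continuum model of acetonitrile at B3LYP-D3(BJ)/def2-SVP, in electronic energy, moves the barrier, counted from the reactant at its lowest located minimum, by 0.1 kcal/mol, which counts as about the same. The other solvent goes through the same pair: going from the gas phase to a conductor-like polarizable continuum model of toluene at B3LYP-D3(BJ)/def2-SVP, in electronic energy, moves the barrier, counted from the reactant at its lowest located minimum, by 0.0 kcal/mol, which counts as about the same, and going from the gas phase to the SMD (solvation model based on density) continuum model of toluene at B3LYP-D3(BJ)/def2-SVP, in electronic energy, moves the barrier, counted from the reactant at its lowest located minimum, by 0.1 kcal/mol, which counts as about the same.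

Where does the step lead? The path shows a -57.5 kcal/mol reaction energy in electronic energy between the minima at the two ends of the path at B3LYP-D3(BJ)/def2-SVP in the gas phase. The step has a -51.1 kcal/mol reaction energy in electronic energy between the minima at the two ends of the path at ωB97M-V/def2-TZVP//B3LYP-D3(BJ)/def2-SVP in the gas phase.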